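`C[NH:4][C:8](C)(N)[NH:1][CH3:5]`

What does the barrier of this step come to in each of two calculations on the same geometries, and what can I allow for on a next step of its kind?

Let us start with what the drawing puts around the reacting atoms: C8 bears a methyl group and an amino group beside the two nitrogens N1 and N4, N1 bears one hydrogen and the methyl carbon C5, and N4 bears one hydrogen and a further methyl group. The step as drawn is `C[NH:4][C:8](C)(N)[NH:1][CH3:5]>>[H]/[N:1]=[C:8](\C)N.C[NH:4][CH3:5]`. The bonds that change in this step: a carbon-nitrogen bond forms, two carbon-nitrogen bonds break and a carbon-nitrogen single bond becomes a double bond; the members of its class, steps that start from one molecule, drawn from a public data set and recomputed here, share this pattern. The class takes in which changing bonds share an atom and leaves out all else in a structure; in size the members go up to 10 non-hydrogen atoms.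

The reactant `C[NH:4][C:8](C)(N)[NH:1][CH3:5]` is one open-chain molecule, and its central carbon C8 has four single bonds. C5-N1 breaks and C5-N4 forms, so the methyl carbon C5 passes from N1 to N4. C8-N4 breaks as well, which parts the molecule in two. C8-N1 rises to a double bond. At the saddle point, the reacting atoms C5, N1, C8 and N4 form a ring of four atoms. What is new in the products is the carbon-nitrogen double bond of `[H]/[N:1]=[C:8](\C)N`, where N1 now bears a hydrogen and nothing else beside C8, and the second methyl group on N4 of dimethylamine, `CNC`.

On geometries from B3LYP-D3(BJ)/def2-SVP throughout: electronic energies in the gas phase, with barriers from the minimum at the reactant end of the path. The barrier of this step: 83.0 kcal/mol at B3LYP/def2-SVP; 82.0 kcal/mol at B3LYP-D3(BJ)/def2-SVP; the move, -1.0 kcal/mol. For that change the class's median is -0.7 kcal/mol over 162 steps computed alike; eight of ten lie between -1.6 kcal/mol and +0.2 kcal/mol; this step lies inside that span. A median move of -0.7 kcal/mol is less than the scatter around it: the allowance counts for more than the median; take the barrier at B3LYP/def2-SVP of a next step computed alike and add the median of its class; the barrier at B3LYP-D3(BJ)/def2-SVP should lie within 0.9 kcal/mol of that: of the steps counted, eight of ten or more bear that out. If nothing is added, this step's barrier at B3LYP/def2-SVP is 1.0 kcal/mol off the one at B3LYP-D3(BJ)/def2-SVP; the class's median added gives a sum of 82.3 kcal/mol, 0.3 kcal/mol away: within the allowance. The 162 steps counted include this step.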